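Look first at the groups in `COC[N:8]=[N+:1]=[N-:4].C[C:2](C)=[CH:9]CC#N>>COC[N:8]1[N:1]=[N:4][C:2](C)(C)[C@H:9]1CC#N`: C2 carries two methyl groups, C9 carries one hydrogen and a cyanomethyl arm, and N8 carries a methoxymethyl group. The cyano group stands one saturated carbon away from C9. The new bonds are N8-C9 and N4-C2, C9-C2 and N8-N1 each drop to a single bond, and the product holds a five-membered ring.

As drawn, from left to right, this step is a 1,3-dipolar cycloaddition of an azide to an alkene.

What could one foresee from these structures alone? The forecaster reasoned that the azide would be a moderately reactive partner and the alkene a poor one. It reasoned that a saturated carbon would insulate the cyano group from the double bond. The forecaster expected the bond to C2 to bring the two methyl groups close to the azide terminus and so to raise the barrier above that of a simple monosubstituted alkene. The forecaster reasoned that trading pi bonds for sigma bonds and a ring should be strongly downhill. It expected the new quaternary carbon to temper that gain below what a terminal alkene would release.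

How high is the saddle point? To answer that, unless something else is named, an energy here is an electronic energy at ωB97M-V/def2-TZVP on geometries from B3LYP-D3(BJ)/def2-SVP in the gas phase and a barrier is counted from the separated molecules. The calculation gives a barrier of 20.8 kcal/mol at ωB97M-V/def2-TZVP//B3LYP-D3(BJ)/def2-SVP in the gas phase, in electronic energy, above the separated molecules. The blind forecast of 24.0 kcal/mol for the barrier in electronic energy above the separated molecules at ωB97M-V/def2-TZVP//B3LYP-D3(BJ)/def2-SVP in the gas phase came out 3.2 kcal/mol too high.

What becomes of that climb when the kind of energy changes? Zero-point vibration enters with a barrier of 21.9 kcal/mol at ωB97M-V/def2-TZVP//B3LYP-D3(BJ)/def2-SVP in the gas phase, in electronic energy with zero-point energy, above the separated molecules. The enthalpy of activation is the heat content of the saddle point minus that of the starting molecules, with vibrational, rotational and translational energy included. Its value here is a barrier of 21.2 kcal/mol at ωB97M-V/def2-TZVP//B3LYP-D3(BJ)/def2-SVP in the gas phase, in enthalpy, above the separated molecules. The barrier, counted from the separated molecules, moves by 0.4 kcal/mol when enthalpy takes the place of electronic energy at B3LYP-D3(BJ)/def2-SVP in the gas phase: the two values count as about the same. Free energy then brings a barrier of 36.2 kcal/mol at ωB97M-V/def2-TZVP//B3LYP-D3(BJ)/def2-SVP in the gas phase, in free energy (harmonic, 1 atm), above the separated molecules. The barrier, counted from the separated molecules, rises by 15.4 kcal/mol when free energy (harmonic, 1 atm) takes the place of electronic energy at B3LYP-D3(BJ)/def2-SVP in the gas phase. The treatment of the low modes comes next, with a barrier of 36.2 kcal/mol at ωB97M-V/def2-TZVP//B3LYP-D3(BJ)/def2-SVP in the gas phase, in free energy (low modes after Grimme, 1 atm), above the separated molecules. The standard state is the last choice, and the climb then stands at a barrier of 34.3 kcal/mol at ωB97M-V/def2-TZVP//B3LYP-D3(BJ)/def2-SVP in the gas phase, in free energy (low modes after Grimme, 1 M), above the separated molecules.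

Where does the count begin? The two partners can also start from the complex that they form, the minimum at the reactant end of the path. From there the climb measures a barrier of 25.6 kcal/mol at ωB97M-V/def2-TZVP//B3LYP-D3(BJ)/def2-SVP in the gas phase, in electronic energy, above the complex of the two partners. The free-energy count from that complex stands at a barrier of 27.9 kcal/mol at ωB97M-V/def2-TZVP//B3LYP-D3(BJ)/def2-SVP in the gas phase, in free energy (low modes after Grimme, 1 M), above the complex of the two partners. Counted from the complex of the two partners the barrier in electronic energy at B3LYP-D3(BJ)/def2-SVP in the gas phase is 6.6 kcal/mol higher than counted from the separated molecules. One caution: in a basis of this size each partner borrows the other's basis functions once the two are close, which lowers the complex and the transition state by a few kcal/mol against the separated molecules (basis-set superposition).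

Where does the step lead? The step carries a -34.2 kcal/mol reaction energy at ωB97M-V/def2-TZVP//B3LYP-D3(BJ)/def2-SVP in the gas phase, in electronic energy, between the separate, relaxed molecules of the two sides. The blind forecast of -28.0 kcal/mol for the reaction energy in electronic energy between the separate, relaxed molecules of the two sides at ωB97M-V/def2-TZVP//B3LYP-D3(BJ)/def2-SVP in the gas phase came out 6.2 kcal/mol too high. The path carries a -29.5 kcal/mol reaction energy at ωB97M-V/def2-TZVP//B3LYP-D3(BJ)/def2-SVP in the gas phase, in electronic energy, between the minima at the two ends of the path. The calculation closes on a -25.4 kcal/mol reaction energy at B3LYP-D3(BJ)/def2-SVP in the gas phase, in electronic energy, between the minima at the two ends of the path.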